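The forecaster thought at once of a formyl group walking across an enol. I write the structures down before I go on. The reactant is `C/[C:3](=[CH:4]\O)[C:7](C)(O)[CH:5]=O`. The product is `C/[C:3]([CH:4](O)[CH:5]=O)=[C:7](/C)O`. C5 is the formyl carbon. In the reactant it hangs on C7, which also carries a methyl group and a hydroxyl group. C4 is the enol carbon with its own hydroxyl group, and C3 stands between C4 and C7.

What must change? C7-C5 breaks. C5-C4 forms. C3-C4 drops to a single bond. C7-C3 rises to a double bond. The hydroxyl groups stay where they are. That is all I can read off the drawing, and I commit to it.

Now the forecast. The forecaster pictured the formyl carbon passing over C3 in a small ring. It reasoned that the migrating carbon could not interact well with both ends at once, so the climb should cost something. It also reasoned that the carbonyl group on the migrating carbon should ease the passage. The two hydroxyl groups were thought to steady positive character at both termini. The forecaster argued that the climb would therefore stay below that of a plain alkyl shift. On the balance of the reaction, the forecaster judged that one enol is traded for another and one alcohol for another, so the two ends should lie close in energy. From that it inferred that making and breaking would be about evenly advanced at the saddle point. Both partial bonds were expected to be stretched, the breaking one a shade further than the forming one.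

Now the calculation, one item at a time. Geometry comes first. The reacting atoms C5, C4, C3 and C7 form a ring of four atoms at the transition state. I start with the new bond. The optimised saddle point has a C5-C4 distance of 2.00 Å at the transition state, on the way to a C5-C4 distance of 1.52 Å at the product end of the path. The blind forecast of 2.10 Å for C5-C4 at the transition state came out 0.10 Å too long, which counts as a hit.

Next the bond that goes. It starts from a C7-C5 distance of 1.53 Å at the reactant end of the path, and the saddle point shows a C7-C5 distance of 2.00 Å at the transition state. For this length, the forecast of 2.15 Å for C7-C5 came out 0.15 Å too long, which counts as a hit.

How far have the bonds come? I need a definition: by bond order is meant the Wiberg bond order in the IAO basis, by charge the IAO charge, at B3LYP-D3(BJ)/def2-SVP. With that settled, I find a bond order of 0.45 for C5-C4 at the transition state and a bond order of 0.44 for C7-C5. The two framework bonds carry a bond order of 1.20 for C7-C3 and a bond order of 1.23 for C3-C4. In terms of progress, C5-C4 has covered 47% of the way to its product bond order, and C7-C5 has covered 54% of the way to its product bond order. The two forming and breaking bonds have made 51% of their change in bond order on average. The computed path also yields a synchronicity of 0.93 at the transition state, and along the path the bonds change in one stage. Where on the path does the saddle point stand? The blind forecast that the transition state would be central holds: this is a central transition state.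

A glance at the charges. The migrating carbon goes from C5 with a charge of 0.25 e at the reactant end of the path to C5 with a charge of 0.19 e at the transition state. I note it and move on.

Energy is what remains. The convention: unless something else is named, an energy here is an electronic energy at ωB97M-V/def2-TZVP on geometries from B3LYP-D3(BJ)/def2-SVP in the gas phase, and a barrier is counted from the minimum at the reactant end of the path. The two ends of the path are separated by a 0.3 kcal/mol reaction energy in electronic energy between the minima at the two ends of the path at ωB97M-V/def2-TZVP//B3LYP-D3(BJ)/def2-SVP in the gas phase. How high is the climb between them? The calculation finds a 61.4 kcal/mol barrier in electronic energy above the minimum at the reactant end of the path at ωB97M-V/def2-TZVP//B3LYP-D3(BJ)/def2-SVP in the gas phase. On the height, the blind forecast of 37.0 kcal/mol for the barrier in electronic energy above the minimum at the reactant end of the path at ωB97M-V/def2-TZVP//B3LYP-D3(BJ)/def2-SVP in the gas phase came out 24.4 kcal/mol too low.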